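In `COC(=O)[N-:4][N+:3](C)=[CH2:6]`, N4 bears the formal negative charge and a methoxycarbonyl group, while N3 bears the formal positive charge and a methyl group. C6 is a methylene end, doubly bonded to N3. In `C[C:9](C)=[CH2:1]`, C9 bears two methyl groups and C1 is a methylene end, doubly bonded to C9.

The step as drawn is `COC(=O)[N-:4][N+:3](C)=[CH2:6].C[C:9](C)=[CH2:1]>>COC(=O)[N:4]1[N:3](C)[CH2:6][C:9](C)(C)[CH2:1]1`.

As drawn, from left to right, this step is a 1,3-dipolar cycloaddition of an azomethine imine to an alkene.

C6-C9 is a new bond and N4-C1 is a new bond. C6-N3 drops to a single bond, and C9-C1 drops to a single bond. The product holds a five-membered ring.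

How high is the barrier of this step, and what does that height depend on? For the opening figure, the level is ωB97M-V/def2-TZVP//B3LYP-D3(BJ)/def2-SVP in the gas phase and the energies are given in electronic energy, unless something else is named; a barrier is counted from the separated molecules. The calculation gives a 12.9 kcal/mol barrier above the separated molecules, in electronic energy at ωB97M-V/def2-TZVP//B3LYP-D3(BJ)/def2-SVP in the gas phase.

What happens when the vibrations enter, beginning with their zero-point term? The saddle point carries a 14.4 kcal/mol barrier above the separated molecules, in electronic energy with zero-point energy at ωB97M-V/def2-TZVP//B3LYP-D3(BJ)/def2-SVP in the gas phase.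

And enthalpy? Here the climb comes out as a 13.8 kcal/mol barrier above the separated molecules, in enthalpy at ωB97M-V/def2-TZVP//B3LYP-D3(BJ)/def2-SVP in the gas phase.

And free energy? The same saddle point has a 27.1 kcal/mol barrier above the separated molecules, in free energy (harmonic, 1 atm) at ωB97M-V/def2-TZVP//B3LYP-D3(BJ)/def2-SVP in the gas phase.

Does the treatment of low modes matter? With that treatment the step shows a 27.6 kcal/mol barrier above the separated molecules, in free energy (low modes after Grimme, 1 atm) at ωB97M-V/def2-TZVP//B3LYP-D3(BJ)/def2-SVP in the gas phase.

The standard state of a free energy for dissolved species is the reference concentration, a fixed molarity, at which each species is counted. On that reference the step has a 25.2 kcal/mol barrier above the separated molecules, in free energy (harmonic, 1 M) at ωB97M-V/def2-TZVP//B3LYP-D3(BJ)/def2-SVP in the gas phase. The low-mode treatment on the same reference yields a 25.7 kcal/mol barrier above the separated molecules, in free energy (low modes after Grimme, 1 M) at ωB97M-V/def2-TZVP//B3LYP-D3(BJ)/def2-SVP in the gas phase.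

From where is the count made? The reactant end of the path is a minimum of its own, where the two partners lie together. That zero gives a 17.5 kcal/mol barrier above the complex of the two partners, in electronic energy at ωB97M-V/def2-TZVP//B3LYP-D3(BJ)/def2-SVP in the gas phase. For the free energy on the molar reference, the climb from there comes out as a 21.8 kcal/mol barrier above the complex of the two partners, in free energy (harmonic, 1 M) at ωB97M-V/def2-TZVP//B3LYP-D3(BJ)/def2-SVP in the gas phase.

How far apart do the two zeros lie at the geometry level? Counted from the complex of the two partners the barrier in electronic energy at B3LYP-D3(BJ)/def2-SVP in the gas phase is 6.4 kcal/mol higher than counted from the separated molecules. One caution: in a basis of this size each partner borrows the other's basis functions once the two are close, which lowers the complex and the transition state by a few kcal/mol against the separated molecules (basis-set superposition).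

Where does the step lead? The path shows a reaction energy between the minima at the two ends of the path, in electronic energy at B3LYP-D3(BJ)/def2-SVP in the gas phase that comes to -35.5 kcal/mol. The step has a reaction energy between the minima at the two ends of the path, in electronic energy at ωB97M-V/def2-TZVP//B3LYP-D3(BJ)/def2-SVP in the gas phase that comes to -39.4 kcal/mol.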